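A: Here is the step, `[CuH:1]<-1<-2(<-[CH:3](=[CH2:4]2)C[C@@H](c2ccc(cc2F)F)Nc2ccc(cc2)C(C)(C)C)<-[P](CC[P]1(C)C)(C)C>>[Cu:1]<-1(<-[P](CC[P]1(C)C)(C)C)[CH2:4][CH2:3]C[C@H](Nc1ccc(cc1)C(C)(C)C)c1ccc(cc1F)F`, and the bonds come first: as the drawing has it, C3-H1 forms while Cu1-H1 and Cu1-C3 break.

B: What happens here is the shift of a hydride from copper to the inner carbon of a bound alkene.

A: How do I read the marks on the copper in the starting structure?

B: An arrow shows a ligand atom that lends electrons to the metal, and neighbouring carbons with arrows are held side-on as one unit. C3 and C4 are the pair in this structure, and Cu1 also carries H1.

A: What else sits on the metal?

B: The ligands of Cu1 at the start include bis(dimethylphosphino)ethane. Both phosphorus atoms of that chelate are bonded to Cu1, and together they close a ring with the metal.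

A: The alkene ends in a methylene at C4. C3 carries a chain that ends at a stereocentre, and that centre bears a difluorophenyl ring and an amine nitrogen with a tert-butylphenyl group.

B: Which end of the alkene takes H1, and what settled that?

A: The drawing set the direction of addition, the calculation did not choose it, and the direction with Cu1 on C3 is not covered here.

B: Can the hydride go to some other part of the molecule before it reaches C3?

A: Whether the hydride would take another group of the molecule first was not examined.

B: And which spin state applies along the path?

A: All three points were treated with paired spins, as a singlet.

B: Behind the energies and geometries stands OrbMol v2, a neural network potential; it was trained to reproduce ωB97M-V/def2-TZVPD, and geometries and energies carry a correction from a small network, which learned at that level from related steps but from none that leave copper on the end carbon.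

A: Then let us take the shape, starting with the copper bonds. Cu1-H1 moves from 1.59 Å before the step to 1.60 Å in the transition state. Cu1-C3 passes from 2.14 Å before the step to 2.10 Å in the transition structure.

B: What happens inside the alkene?

A: C3-C4 is 1.37 Å before the step and 1.43 Å in the transition structure.

B: And how far along is the new bond?

A: C3-H1 stands at 1.67 Å in the transition structure.

B: After the step, Cu1 holds C4 and both phosphorus atoms, and C3 has become a methylene within the chain. No bond lengths are given for the end, as too few were checked.

A: Now for the energies.

B: Values are gas-phase electronic energy, measured from the starting minimum.

A: The path from the first minimum crosses an 11.1 kcal/mol barrier.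

B: One starting conformer lies behind the barrier.

A: How does the step end in energy?

B: The second minimum sits 17.5 kcal/mol below the first, which leaves a barrier of 28.6 kcal/mol for the way back.

A: One caution goes with these energies: the electronic energies include no zero-point energy, and a hydrogen moves in this step.

B: The other steps of the cycle were not calculated.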